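`O=[N+]([O-])c1ccc([C@H:3]2[CH2:9][CH:1]=[N:7]2)cc1`

How far has C9-C3 stretched when this ring reaches the top of its path? I start from the drawing: `O=[N+]([O-])c1ccc([C@H:3]2[CH2:9][CH:1]=[N:7]2)cc1>>O=[N+]([O-])c1ccc(/[CH:3]=[N:7]/[CH:1]=[CH2:9])cc1`.

The step drawn here, read from left to right, is a four-electron ring opening of a 1-azetine.

I read the left side atom by atom. The ring has four atoms: C3, C9, C1 and N7. C3 carries a hydrogen and a benzene ring with a nitro group across from it. C9 is a methylene. C1 and N7 share the double bond. On the right, an open chain runs C3, N7, C1, C9. So C9-C3 breaks, and no new bond forms. C9-C1 rises to a double bond, N7-C3 rises to a double bond, and C1-N7 drops to a single bond.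

Do these four changes run as one sweep, or in separate parts? Along the path the bonds change in one stage.

Now I measure C9-C3. The path begins with a C9-C3 distance of 1.57 Å at the reactant end of the path, and the transition state has a C9-C3 distance of 2.10 Å at the transition state.

How far has each bond come at that point? By bond order is meant the Wiberg bond order in the IAO basis, by charge the IAO charge, at B3LYP-D3(BJ)/def2-SVP. I read C9-C3 with a bond order of 0.57 at the transition state, and C9-C3 has covered 44% of the way to its product bond order. The two bonds headed for double-bond character show C9-C1 with a bond order of 1.31 and N7-C3 with a bond order of 1.26. The bond headed for single-bond character shows C1-N7 with a bond order of 1.63. Where does that place the saddle point between the two ends? The transition state is central.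

Does charge pull apart across C9 and C3? I compare them. The ring starts with C9 with a charge of -0.29 e at the reactant end of the path and C3 with a charge of 0.01 e. The saddle point carries C9 with a charge of -0.34 e at the transition state and C3 with a charge of 0.03 e.

How high is the climb? The level is ωB97M-V/def2-TZVP//B3LYP-D3(BJ)/def2-SVP in the gas phase and the energies are given in electronic energy, unless something else is named; a barrier is counted from the reactant at its lowest located minimum. I get a barrier of 30.9 kcal/mol in electronic energy above the reactant at its lowest located minimum at ωB97M-V/def2-TZVP//B3LYP-D3(BJ)/def2-SVP in the gas phase.

And where does the open chain end? The step closes with a reaction energy in electronic energy between the separate, relaxed molecules of the two sides at ωB97M-V/def2-TZVP//B3LYP-D3(BJ)/def2-SVP in the gas phase that comes to -8.2 kcal/mol.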